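A: Take `C=[C:9]([N:8]=[O:3])[CH2:7]C>>C=[C:9]=[N+:8]([O-:3])[CH2:7]C`: C7-N8 has to be made and C7-C9 has to be broken, but what does that mean for the molecule as a whole, and what barrier comes with it?

B: This step is classed by the bonds that change in it: a carbon-nitrogen bond forms, a carbon-carbon bond breaks, a carbon-nitrogen single bond becomes a double bond and a nitrogen-oxygen double bond becomes a single bond; the other members are steps that start from one molecule, taken from a public data set and computed anew, that share this pattern. Of a structure only the changing bonds, and which of them have an atom in common, decide on membership; 9 non-hydrogen atoms is the largest member's size. Let us read the drawing. The reactant `C=[C:9]([CH2:7]C)[N:8]=[O:3]` is a nitroso compound built on one alkene carbon, C9. Three groups sit on C9: a terminal methylene group joined by a double bond, the nitroso group joined through N8, and an ethyl group joined through its methylene carbon C7. In the nitroso group, N8 bears O3 by a double bond and carries no formal charge. The step starts from this one molecule and gives an isomer, with the ethyl group shifting between neighbouring atoms: C7 goes from C9 to N8. At the saddle point, C7, C9 and N8 form a ring of three atoms, and O3 lies outside that ring. The product `C=[C:9]=[N+:8]([O-:3])[CH2:7]C` has the ethyl group on N8, which now carries a formal positive charge, while O3 carries a formal negative charge. C9 now stands between two double bonds, one to the terminal methylene carbon and one to N8.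

Counted from the minimum at the reactant end of the path: electronic energies, gas phase, geometries from B3LYP-D3(BJ)/def2-SVP throughout. +4.4 kcal/mol: by so much this step's barrier moves from B3LYP-D3(BJ)/def2-SVP, 70.2 kcal/mol, to ωB97M-V/def2-TZVP, 74.6 kcal/mol. That move has a median of +4.0 kcal/mol in its class (33 steps computed alike) and runs from +2.6 kcal/mol to +5.7 kcal/mol in eight of ten: this step lies inside that span. For a next step of this class computed alike, add the class's median to its barrier at B3LYP-D3(BJ)/def2-SVP and allow 1.7 kcal/mol either way for the barrier at ωB97M-V/def2-TZVP: the sum lay that near in eight of ten or more of the steps counted. This step's own two misses: 4.4 kcal/mol with nothing added, 0.4 kcal/mol with the median added (74.2 kcal/mol against 74.6 kcal/mol); the second is within the allowance. This step is one of the 33 steps counted.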